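Let us put the two reactants on the board, `C[C:8](C)=[CH:9]N` and `C[NH:1][CH2:2][OH:7]`, and read what sits where. In the alkene partner, C8 carries two methyl groups and C9 carries one hydrogen and an amino group. In the other partner, the methylene carbon C2 sits between N1, which bears a methyl group and a hydrogen, and the hydroxyl oxygen O7, which bears H7.

Now the products, `[O:7]=[CH2:2]` and `C[CH:8](C)[CH:9](N)[NH:1]C`. O7-H7 breaks and C2-N1 breaks. H7-C8 forms and N1-C9 forms. C2-O7 rises to a double bond, and C8-C9 drops to a single bond. The reacting atoms H7, O7, C2, N1, C9 and C8 close a ring of six atoms at the transition state.

What would we say with nothing but these drawings? The forecaster reasoned that the amino group on C9 pushes electron density onto C8, so that C8 should be the basic carbon that takes up H7. It thought that C9 would become ready for N1 only once C8 has the hydrogen. The forecaster therefore expected O7-H7 to be further along at the saddle point than N1-C9. It pictured H7 beyond the middle between O7 and C8, and it expected N1 to stand at a long distance from C9. For the barrier, the forecaster argued that a hydroxyl group should be a poor acid and that protonating a carbon should be slow. It also expected no help for separated charge in the gas phase. The forecaster thought the amino group would ease matters against a plain alkene, and that attraction between the partners would help as well.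

Bond orders (Wiberg, IAO basis) and IAO charges are ours, at B3LYP-D3(BJ)/def2-SVP on the geometries of the RGD1 data set. The saddle point and the energies are that set's own: electronic energies at B3LYP-D3/TZVP in the gas phase, each side as the set optimised it, each molecule on its own. The set assigned the saddle point to this reaction with a trained classifier, and it reports no path followed from it at a DFT level.

How long are the four bonds at the saddle point? The optimised structure has H7-C8 at 1.19 Å and N1-C9 at 2.24 Å and O7-H7 at 1.52 Å and C2-N1 at 1.53 Å at the transition state. On the hydroxyl bond, the forecast of 1.40 Å for O7-H7 was 0.12 Å too short, which counts as a hit. The forecast of 2.40 Å for N1-C9 was 0.16 Å too long.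

How far has each bond come? For the hydrogen's two bonds, O7-H7 has made 73% of its change in bond order, and H7-C8 has made 69% of its change in bond order. For the nitrogen's two bonds, N1-C9 has made 31% of its change in bond order, and C2-N1 has made 14% of its change in bond order. Setting one bond of each pair against the other, the forecast that O7-H7 would be further along than N1-C9 at the transition state holds: at the transition state, N1-C9 is less advanced than O7-H7; by the shares of their change, 73% for O7-H7 and 31% for N1-C9. We also note that the four forming and breaking bonds have made 47% of their change in bond order on average, and the saddle point is central.

How high is the saddle point? The calculation finds a barrier above the separate reactants that comes to 33.5 kcal/mol. The blind forecast of 33.0 kcal/mol for the barrier was 0.5 kcal/mol too low, which counts as a hit. The two sides differ by a 1.8 kcal/mol reaction energy. For the way back we have a reverse barrier of 31.7 kcal/mol above the separate products.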